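Bonds to make in `[CH:8]#[N+:6][CH2-:2].COC(=O)c1ccc([C:1]#[CH:9])cc1>>COC(=O)c1ccc([C:1]2=[CH:9][CH:8]=[N:6][CH2:2]2)cc1`: C8-C9 and C2-C1. As drawn, from left to right, this step is a 1,3-dipolar cycloaddition of a nitrile ylide to an alkyne.

The drawing has no bond that breaks outright. The ylide `[CH:8]#[N+:6][CH2-:2]` is a chain of three heavy atoms. C8 at one end bears one hydrogen and a triple bond to N6. N6, in the middle, bears the formal plus charge and a single bond to C2. C2 is the methylene end, with two hydrogens and the formal minus charge.

The alkyne `[CH:9]#[C:1]c1ccc(C(=O)OC)cc1` is a terminal one on a benzene ring. C9 is its end carbon and bears one hydrogen. C1 is the inner carbon and is bonded directly to the ring, and a methyl ester group stands para to it.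

Each molecule offers two ends, which allows two pairings. The one drawn joins the hydrogen-bearing C8 to the hydrogen-bearing C9, and the methylene C2 to the aryl-bearing C1. C9-C1 drops to a double bond, and the carbon-nitrogen triple bond of the ylide drops to a double bond as well.

The product has a new five-membered ring of C1, C9, C8, N6 and C2, and its formal charges are gone. C1 now bears the aryl group, C2 is a neutral ring methylene, N6 is a neutral ring nitrogen, and C8 and C9 each bear one hydrogen.

Both barriers count from the separated molecules, at B3LYP-D3(BJ)/def2-SVP in the gas phase, with geometries and harmonic frequencies of that level; in this class two molecules meet at the saddle point. The zero-point energy is the vibrational energy left at absolute zero; the saddle point's share less the starting point's is added to the electronic barrier. A correction of +0.9 kcal/mol leads from this step's barrier of 4.7 kcal/mol in electronic energy to 5.6 kcal/mol with zero-point energy. Four in five of 167 counted steps of the class show a correction from +0.5 kcal/mol to +1.2 kcal/mol, median +0.9 kcal/mol; this step's correction lies inside that range. With 0.9 kcal/mol added, the electronic barrier met the barrier with zero-point energy within 0.4 kcal/mol in at least four of five counted steps; the same serves for a further step of the class. Here: 4.7 kcal/mol plus 0.9 kcal/mol makes 5.6 kcal/mol, against 5.6 kcal/mol computed: 0.0 kcal/mol apart, inside the margin.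

How often such an estimate holds was counted on some computed cases of the class; for further cases it may hold less often.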